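The forecaster thought at once of an insertion into a plain carbon-hydrogen bond. I want to see how that thought runs, so I lay the structures out for myself.

The reactants are `CCCC(C)O` and `N=C=O`. The product is `CC(O)CC(C)C(N)=O`. With labels the step is `CC(O)C[CH2:3]C.O=[C:6]=[NH:2]>>CC(O)C[CH:3](C)[C:6](=O)[NH2:2]`. I read the changes off the drawing. C3-C6 forms. N2-H3 forms. C3-H3 breaks. The four reacting atoms C3, H3, N2 and C6 make a ring of four at the transition state. One molecule stands on the product side. Good. That is what is given.

Now the forecast. The forecaster reasoned that nothing at C3 would help the hydrogen to leave. It thought that no separation of charge would ease the step. In the forecaster's view the alkyl groups on C3 would help only slightly, and it judged the hydroxyl group too remote to take part. The forecaster argued that the tight ring would force the breaking bond to stretch before the two new bonds could pay for it. From this it expected a very high barrier. The forecaster also thought the product strongly bound, and it expected the release of energy to come only once the ring is largely made. The transition state should therefore be central, it concluded. The hydrogen should then sit between C3 and N2, it reasoned, with both of its bonds stretched.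

I commit to that as the expectation and turn to the calculation. Geometry comes before anything else. The saddle point shows lengths of 1.97 Å for C3-C6 and 1.30 Å for N2-H3 and 1.39 Å for C3-H3 at the transition state.

Next I ask how far each bond has changed. A word on the measures: the charges are IAO charges and the bond orders are of Wiberg's kind, in the IAO basis, at B3LYP-D3(BJ)/def2-SVP on the data set's geometries. The calculation gives C3-C6 with a bond order of 0.43 at the transition state, N2-H3 with a bond order of 0.38 and C3-H3 with a bond order of 0.31. The fourth ring bond appears as C6-N2 with a bond order of 1.50. On the shares: C3-C6 has made 46% of its change in bond order, and N2-H3 has made 42% of its change in bond order. For the bond that breaks, C3-H3 has made 67% of its change in bond order. On the two bonds to the hydrogen: at the transition state, N2-H3 is less advanced than C3-H3. On the two new bonds: at the transition state, C3-C6 and N2-H3 are about equally far along. Over all three, the three forming and breaking bonds have made 52% of their change in bond order on average at the transition state.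

What about charge in the ring? The calculation gives C3 with a charge of -0.28 e and H3 with a charge of 0.31 e. For the other two ring atoms it gives N2 with a charge of -0.57 e and C6 with a charge of 0.48 e.

Now I need energies, and a convention for them: what follows is electronic energy at B3LYP-D3/TZVP in the gas phase wherever nothing else is named, with each barrier counted from the separate reactants, each as the data set optimised it on its own. The energies are the RGD1 data set's own, at B3LYP-D3/TZVP; the set assigned the saddle point to this reaction with a trained classifier and reports no path followed from it at a DFT level; bond orders and charges are ours, at B3LYP-D3(BJ)/def2-SVP on the data set's geometries. The calculation gives a barrier in electronic energy at B3LYP-D3/TZVP in the gas phase (above the separate reactants, each as the data set optimised it on its own) that comes to 71.3 kcal/mol. For the two sides it gives a reaction energy in electronic energy at B3LYP-D3/TZVP in the gas phase (between the molecules of the two sides, each as the data set optimised it on its own) that comes to -17.0 kcal/mol. The way back has an 88.3 kcal/mol reverse barrier in electronic energy at B3LYP-D3/TZVP in the gas phase (above the product as the data set optimised it on its own).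

I go through the items one by one. On the look of the transition state: the blind forecast that the transition state would be central holds: this is a central transition state. On the bond that breaks: the blind forecast of 1.40 Å for C3-H3 at the transition state came out 0.01 Å too long, which counts as a hit. On the new bond to nitrogen: the forecast of 1.35 Å for N2-H3 came out 0.05 Å too long, which counts as a hit. On the height of the barrier: the blind forecast of 65.0 kcal/mol for the barrier in electronic energy at B3LYP-D3/TZVP in the gas phase (above the separate reactants, each as the data set optimised it on its own) came out 6.3 kcal/mol too low.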